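`C[C:1](=[O:7])[C@@H:9](c1ncco1)[Si:6](C)(C)C`

What can be read off the drawings before any number is admitted? Both ketones carry a trimethylsilyl group on C9, and C9 is joined to the carbonyl carbon C1, which holds a methyl group and O7. The two reactants are `C[C:1](=[O:7])[C@@H:9](c1ncco1)[Si:6](C)(C)C` and `CC[C@H:9]([C:1](C)=[O:7])[Si:6](C)(C)C`. The third group on C9 is the one difference: oxazol-2-yl in the first, ethyl in the second. Which bonds must change? Si6-O7 forms and Si6-C9 breaks; C9-C1 rises to a double bond and C1-O7 drops to a single bond. The varied group therefore stands on an atom that loses a bond.

What might such a group do? The forecaster reasoned that the electron pair of the stretching bond would stay largely on C9. It expected the ethyl group to do nothing to soften that negative charge. It expected the oxazol-2-yl ring to take up the charge by conjugation and to stabilise the new double bond in the product. The forecaster concluded that the oxazol-2-yl member should have the lower barrier by a clear margin.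

One convention comes before any energy: barriers are counted from the reactant at its lowest located minimum; unless something else is named they are given in electronic energy, in the gas phase, at ωB97M-V/def2-TZVP//B3LYP-D3(BJ)/def2-SVP. The blind forecast that the oxazol-2-yl member would have the lower barrier holds: the barrier in electronic energy above the reactant at its lowest located minimum at ωB97M-V/def2-TZVP//B3LYP-D3(BJ)/def2-SVP in the gas phase for the oxazol-2-yl member, 26.5 kcal/mol, is lower than that for the ethyl member, 29.6 kcal/mol. As for the size of the gap, the blind forecast of 6.0 kcal/mol for the gap by which the oxazol-2-yl member would lie below the other, both barriers taken in electronic energy above the reactant at its lowest located minimum at ωB97M-V/def2-TZVP//B3LYP-D3(BJ)/def2-SVP in the gas phase, came out 2.9 kcal/mol too large. Read from one member to the other, the barrier in electronic energy above the reactant at its lowest located minimum at ωB97M-V/def2-TZVP//B3LYP-D3(BJ)/def2-SVP in the gas phase of the ethyl member lies 3.1 kcal/mol above that of the oxazol-2-yl member. For comparison, the barrier in electronic energy above the reactant at its lowest located minimum at B3LYP-D3(BJ)/def2-SVP in the gas phase for the ethyl member, 32.9 kcal/mol, is higher than that for the oxazol-2-yl member, 28.2 kcal/mol.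

A barrier alone leaves the structure at its top unknown. The transition states come next, and their bonds and charges need a definition: the charges are IAO charges and the bond orders are of Wiberg's kind, in the IAO basis, at B3LYP-D3(BJ)/def2-SVP. How do the two bonds to silicon stand at each saddle point? Si6-C9 and Si6-O7 are about equally far along at the transition state of the oxazol-2-yl member, and Si6-C9 and Si6-O7 are about equally far along at the transition state of the ethyl member. Where on the path do these saddle points sit? The transition state is central in both members. Set side by side, the two members are about the same in the share of its change in bond order that Si6-O7 has made, the share of its change in bond order that Si6-C9 has made and the charge on Si6, all at the transition state.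

What, then, differs? Begin with where the step ends: the reaction energy in electronic energy between the separate, relaxed molecules of the two sides at ωB97M-V/def2-TZVP//B3LYP-D3(BJ)/def2-SVP in the gas phase for the ethyl member, -9.3 kcal/mol, is higher than that for the oxazol-2-yl member, -12.1 kcal/mol. The atom that carries the varied group is the next place to look, at the saddle point itself. The charge on C9 at the transition state of the ethyl member, -0.36 e, is more positive than that at the transition state of the oxazol-2-yl member, -0.41 e. At the other end of the path of the silicon stands O7, and there the charge on O7 at the transition state of the ethyl member, -0.53 e, is more negative than that at the transition state of the oxazol-2-yl member, -0.47 e.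

Does the charge on O7 at the transition state go along with the barrier in this pair?

In this pair the lower barrier in electronic energy above the reactant at its lowest located minimum at ωB97M-V/def2-TZVP//B3LYP-D3(BJ)/def2-SVP in the gas phase goes with the less negative charge on O7 at the transition state.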